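`N#CC[C:5](=[CH2:7])[N-:2][N+:9]#[C:3]c1ccccc1>>N#CC[C:5]1=[N:2][N:9]=[C:3](c2ccccc2)[CH2:7]1`

`c1ccc([C:3]#[N+:9][N-:2][C:5](c2cccnc2)=[CH2:7])cc1>>c1ccc([C:3]2=[N:9][N:2]=[C:5](c3cccnc3)[CH2:7]2)cc1`

Taken from left to right as drawn, each of the two reactions is a 1,5-electrocyclisation of an N-vinyl nitrile imine.

One group separates the two starting materials: the cyanomethyl member has a cyanomethyl group on C5, and the 3-pyridyl member has a 3-pyridyl group on that same carbon. On the left-hand side, each member is an open chain. A phenyl ring sits on C3, and C3 is triply bonded to N9. N9 carries a formal positive charge and is bonded to N2. N2 carries a formal negative charge and is bonded to C5, and C5 is doubly bonded to the terminal methylene carbon C7. On the right-hand side, each member is one neutral five-membered ring with two nitrogens side by side.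

The same bonds change in both members. C3-C7 forms and closes the ring. N2-C5 rises to a double bond. C5-C7 drops to a single bond. C3-N9 is drawn triple on the left and double on the right. The formal charges on N2 and N9 are gone, and C7 is a ring methylene between C3 and C5.

The changed group sits on C5 on both sides, directly on an atom whose bonds change, and C5 is next to C7, one end of the new bond. In the cyanomethyl member, a methylene stands between C5 and the cyano group. In the 3-pyridyl member, a ring carbon is bonded directly to C5, and the ring nitrogen is two bonds from that carbon.

The structures of reactants and products were optimised once, in the gas phase, and both media use them; either member's reaction energy is a difference between the reactant and the product, each at its lowest located minimum: right-hand side less left-hand side; lower means further towards the negative; at 1.0 kcal/mol or less apart, two reaction energies are too close to call; what is compared throughout is the electronic reaction energy at B3LYP-D3(BJ)/def2-SVP.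

In the gas phase the reaction energy of the cyanomethyl member is -37.7 kcal/mol and that of the 3-pyridyl member -41.9 kcal/mol; the 3-pyridyl member's reaction energy is the lower of the two, by 4.2 kcal/mol.

In a conductor-like polarizable continuum model of toluene the cyanomethyl member shows a reaction energy of -39.7 kcal/mol, the 3-pyridyl member one of -43.6 kcal/mol, so that the 3-pyridyl member lies 3.9 kcal/mol lower.

Run the 3-pyridyl member's reaction forwards and the cyanomethyl member's backwards, on paper: the energy of that exchange is the 3-pyridyl member's reaction energy less the cyanomethyl member's.

On going from the gas phase to the conductor-like model of toluene the reaction energy of the cyanomethyl member shifts by -2.0 kcal/mol, the one of the 3-pyridyl member by -1.7 kcal/mol; that takes the difference from -4.2 kcal/mol to -3.9 kcal/mol: a change of 0.3 kcal/mol.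

The count for this class covers 86 pairs built from 59 reactions: the median shift of a reaction energy is 1.7 kcal/mol in size, the median change of a difference 0.3 kcal/mol; eight in ten differences change by 0.5 kcal/mol or less; a lower member is named in the gas phase in 54 pairs; in the conductor-like model of toluene that member stays lower in 49, gives way in none, and the call is too close in 5; this pair is one of the pairs counted for the class.

For one more pair from the class, carry the difference in the gas phase over unchanged; eight times out of ten the difference in the conductor-like model of toluene lies within 0.5 kcal/mol of that; the ranking is kept in 49 of 54 ranked pairs; single reaction energies are shifted at least twice as much, 1.7 kcal/mol against 0.3 kcal/mol in the median; the counts compare one setting with the other and give no verdict on the continuum model.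

This pair's own difference changes by 0.3 kcal/mol between the two settings, within the rule's 0.5 kcal/mol; and the 3-pyridyl member keeps the lower reaction energy from the gas phase to the conductor-like model of toluene.

How often such an estimate holds was counted on some computed cases of the class; for further cases it may hold less often.

B3LYP-D3(BJ)/def2-SVP puts the gas-phase reaction energies too high: on the same geometries ωB97M-V/def2-TZVP gives -48.6 kcal/mol for the cyanomethyl member and -52.4 kcal/mol for the 3-pyridyl member.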